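Look at what is drawn on the board: `C12(CCN(C2)C(=O)[C@@H]2NCC[CH2:4]2)CCN(c2nc(ccn2)NCc2ccc(Cl)cc2Cl)CC1.c1cccc2C(=O)[N:9]([O:5])C(=O)c21>>c1cc(NCc2ccc(Cl)cc2Cl)nc(n1)N1CCC2(CC1)CCN(C([C@@H]1NCC[CH:4]1)=O)C2.c12c(cccc1)C(=O)[N:9]([OH:5])C2=O`. Read left to right, the step is a hydrogen atom transfer to the phthalimide N-oxyl radical.

What do you see in the substrate? It has a five-membered ring holding one nitrogen, and the amide carbonyl stands on the ring carbon next to that nitrogen. C4 is the ring carbon bonded to that carbonyl-bearing carbon, and it carries H4. In the phthalimide oxyl, O5 sits on N9. Which bonds change? C4-H4 breaks and H4-O5 forms.

The forecaster was shown the drawings, the changing bonds, the method and what was asked, and no number. How high should the barrier be? The forecaster reasoned that C4 is not the activated position next to nitrogen, so the radical there would get only the ordinary stabilization of a secondary alkyl radical. The forecaster expected the new oxygen-hydrogen bond to be weaker than a secondary carbon-hydrogen bond. It reasoned that the step should therefore be endothermic and that the barrier must exceed that energy. The forecaster judged that polar effects should help somewhat. The forecaster also assumed that binding between the large substrate and the flat imide could add to the barrier. From all this the forecaster guessed a single figure for the barrier.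

And the geometry? The forecaster reasoned that an endothermic step should have a late, product-like transition state. The forecaster expected H4 to sit closer to O5 than to C4. It guessed one length for each of the two bonds.

Now to the calculation. Barriers are counted from the complex of both partners, in gas-phase electronic energy. OrbMol v2 (a neural network potential) supplied both geometries and energies. The potential approximates ωB97M-V with def2-TZVPD. A small network taught on like steps at the potential's target DFT level adjusted the electronic energies and left the geometries unchanged.

Take the step as a whole: it comes with an energy change of 20.7 kcal/mol from the first minimum to the last, with the products still together as one complex. And how high is the climb? The computation finds an activation barrier of 30.0 kcal/mol. The blind forecast of 17.0 kcal/mol for the barrier was 13.0 kcal/mol too low. One arrangement and conformer of the partners was followed, and a lower one is not ruled out.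

Now the structures. What about N9-O5, drawn as a single bond on both sides? You find N9-O5 measuring 1.25 Å at the path's start, an N9-O5 distance of 1.32 Å in the transition structure and an N9-O5 distance of 1.36 Å at the product end of the path.

On the carbon side, the optimised structures have a C4-H4 separation of 1.09 Å in the path's first minimum and a C4-H4 distance of 1.29 Å in the transition state. The guess of 1.34 Å for C4-H4 proved 0.05 Å too long.

And the oxygen side? There the computation gives an H4-O5 separation of 0.98 Å at the product end of the path and an H4-O5 distance of 1.24 Å at the transition state. The forecast of 1.19 Å for H4-O5 ended up 0.05 Å too short. Zero-point energy is missing from the electronic energies, while a hydrogen moves in this step.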